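Which bonds change when this allyl sulfinate turns into its sulfone, and how high is the barrier of the step?

Start with the groups on the reacting atoms in the reaction as drawn, `CC(C)(C)[S@:8](=O)[O:3][CH2:6][CH:1]=[CH2:4]>>CC(C)(C)[S@@:8](=O)([CH2:4][CH:1]=[CH2:6])=[O:3]`: sulfur S8 carries a tert-butyl group and a doubly bonded oxygen, and a single bond joins it to O3. The step drawn here, read from left to right, is a [2,3] rearrangement of an allyl sulfinate to an allyl sulfone.

From O3 the chain runs to the methylene carbon C6, then to C1, which bears one hydrogen, and C1 is doubly bonded to the terminal methylene carbon C4. In this step C6-O3 breaks, and the new bond C4-S8 forms at the opposite end of the allyl chain. C4-C1 drops to a single bond, while C1-C6 rises to a double bond and O3-S8 rises to a double bond. At the saddle point the reacting atoms S8, O3, C6, C1 and C4 form a ring of five atoms. In the product, S8 bears two doubly bonded oxygens and the new methylene neighbour C4, and C6 is a terminal methylene carbon.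

Measured from the reactant at its lowest located minimum, the two barriers share one level, B3LYP-D3(BJ)/def2-SVP in the gas phase, which also gave geometries and harmonic frequencies; in this class one molecule passes through the saddle point. To the electronic barrier is added the change in zero-point energy, the energy that a molecule's vibrations keep even at absolute zero. This step's barrier goes from 34.7 kcal/mol in electronic energy to 33.6 kcal/mol with zero-point energy: by -1.1 kcal/mol. 48 steps of the class are counted: their median correction is -1.1 kcal/mol, and four of five run from -1.4 kcal/mol to -0.9 kcal/mol; this step's correction lies inside that range. For a further step of the class: its electronic barrier less 1.1 kcal/mol, margin 0.3 kcal/mol: enough in at least four of five counted steps. Here: 33.6 kcal/mol with the median correction, 33.6 kcal/mol by the calculation: 0.0 kcal/mol apart, inside the margin.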